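In `Clc1cccc([C:9]2=[CH:7][CH:5]=[CH:2][C@H:1]2[SiH3:8])c1>>Clc1cccc([C:9]2=[CH:1][C@H:2]([SiH3:8])[CH:5]=[CH:7]2)c1`, the bond Si8-C2 has to form and the bond Si8-C1 has to break. As drawn, from left to right, this step is a [1,5]-sigmatropic shift of a silyl group around a cyclopentadiene ring. The five-membered ring holds C1, C2, C5, C7 and C9, and the chlorophenyl group stays on C9 on both sides of the reaction. The silyl group starts on C1, the one saturated ring carbon, and ends on its neighbour C2. The double bonds of the ring have to move as well: C1-C9 rises to a double bond, and so does C5-C7, while C2-C5 drops to a single bond, and so does C7-C9.

The saddle point and the minima on both sides were optimised at B3LYP-D3(BJ)/def2-SVP, and every other level here is a single point on those geometries. How high is the barrier of this step at that level? What do the other levels give for the same saddle point and for the two sides? How far does each barrier stand from the one at the level of the geometries?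

What follows is electronic energy at B3LYP-D3(BJ)/def2-SVP in the gas phase wherever nothing else is named, with each barrier counted from the reactant at its lowest located minimum. This step faces a 14.7 kcal/mol barrier in electronic energy above the reactant at its lowest located minimum at B3LYP-D3(BJ)/def2-SVP in the gas phase. The next level leaves out the dispersion term. Its single point gives a 14.2 kcal/mol barrier in electronic energy above the reactant at its lowest located minimum at B3LYP/def2-SVP//B3LYP-D3(BJ)/def2-SVP in the gas phase. The remaining level keeps a dispersion term and the basis set and changes the functional. Here the calculation returns a 12.0 kcal/mol barrier in electronic energy above the reactant at its lowest located minimum at PBE0-D3(BJ)/def2-SVP//B3LYP-D3(BJ)/def2-SVP in the gas phase.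

Now the two ring isomers themselves. Between them the calculation places a reaction energy in electronic energy between the separate, relaxed molecules of the two sides at B3LYP-D3(BJ)/def2-SVP in the gas phase that comes to 1.8 kcal/mol. With the dispersion term left out, the entry is a reaction energy in electronic energy between the separate, relaxed molecules of the two sides at B3LYP/def2-SVP//B3LYP-D3(BJ)/def2-SVP in the gas phase that comes to 0.3 kcal/mol. The remaining level gives a reaction energy in electronic energy between the separate, relaxed molecules of the two sides at PBE0-D3(BJ)/def2-SVP//B3LYP-D3(BJ)/def2-SVP in the gas phase that comes to 1.6 kcal/mol.

What, then, separates the barriers, level by level? The dispersion term comes up for the count here. At B3LYP-D3(BJ)/def2-SVP, in electronic energy, the D3(BJ) dispersion term moves the barrier, counted from the reactant at its lowest located minimum, by 0.5 kcal/mol, which counts as about the same. And the change of functional? Set against B3LYP-D3(BJ)/def2-SVP, PBE0-D3(BJ)/def2-SVP//B3LYP-D3(BJ)/def2-SVP lowers the barrier, counted from the reactant at its lowest located minimum, by 2.6 kcal/mol, both in electronic energy in the gas phase.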